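The bonds to be made and broken are named by the atom labels of the reaction as drawn: `Cc1ccc([Se:2]C)cc1.C[C:6](=[O:8])[O:5][OH:1]>>Cc1ccc([Se@@:2](C)=[O:1])cc1.C[C:6]([OH:8])=[O:5]`. As drawn, from left to right, this step is an oxidation of a selenide to the selenoxide by a peracid.

Two bonds form and two break. The reactant side holds methyl para-tolyl selenide, `C[Se:2]c1ccc(C)cc1`, and peracetic acid, `C[C:6](=[O:8])[O:5][OH:1]`; the product side holds methyl para-tolyl selenoxide, `Cc1ccc([Se@@:2](C)=[O:1])cc1`, and acetic acid, `C[C:6](=[O:5])[OH:8]`. In the selenide the reacting atom is Se2, drawn with two single bonds to carbon. The peracid contains the peroxide link O1-O5, with H1 on the outer oxygen O1, while O5 is joined to the acyl carbon C6, which carries O8 as its carbonyl oxygen. On the product side Se2-O1 is a new bond, drawn double, and it is the sole bond that O1 keeps: O1-O5 breaks and O1-H1 breaks. The other new bond is H1-O8, which makes O8 the hydroxyl oxygen of acetic acid. At the acyl carbon, O5-C6 rises to a double bond and C6-O8 drops to a single bond, and O5 is the carbonyl oxygen of the acid. The selenoxide is drawn as a single enantiomer, with a defined configuration at Se2.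

In this class two molecules become two others; for both reaction energies the reactant side's energy is taken off the product side's: a difference between the separate, relaxed molecules of the two sides; geometries, harmonic frequencies and energies are all computed at B3LYP-D3(BJ)/def2-SVP in the gas phase. The electronic reaction energy of this step, -24.9 kcal/mol, becomes -25.3 kcal/mol with zero-point energy: the correction amounts to -0.4 kcal/mol. The correction is a change in zero-point energy, the energy that every vibration keeps even at absolute zero: the product side's less the reactant side's. Over 2,071 computed steps of every class in which two molecules become two others (up to 23 non-hydrogen atoms), the correction has a median of +1.2 kcal/mol, and four in five lie between -0.2 kcal/mol and +1.8 kcal/mol; without a class to go by, the estimate is the electronic reaction energy plus 1.2 kcal/mol, give or take 1.4 kcal/mol. A step run backwards has the opposite correction, though, so that estimate holds only for steps like those counted. Within the class, over 36 counted steps, the correction has its median at -0.3 kcal/mol; -0.5 kcal/mol to -0.1 kcal/mol holds four of five; this step lies inside that range. With the class known, take 0.3 kcal/mol off a further step's electronic reaction energy to get the one with zero-point energy, with a margin of 0.2 kcal/mol, that range's farthest reach from its median; what the margin covers is the correction's spread, not the error of a reaction energy. For this step the coarser estimate is -23.7 kcal/mol, the computed value -25.3 kcal/mol: 1.6 kcal/mol away, outside the coarser rule's margin of 1.4 kcal/mol. With the class known, -24.9 kcal/mol less 0.3 kcal/mol comes to -25.2 kcal/mol, which leaves 0.1 kcal/mol to the computed -25.3 kcal/mol, inside the class's margin of 0.2 kcal/mol; of the two the class's rule lands nearer.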